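`CCC[CH-:3][S@@+:8](C)[C:9](C)(C)[CH3:6]>>CCC[CH2:3][S:8]C.C[C:9](C)=[CH2:6]`

`C[S@+:8]([CH-:3]c1ccco1)[C:9](C)(C)[CH3:6]>>C[S:8][CH2:3]c1ccco1.C[C:9](C)=[CH2:6]`

Each of the two reactions drawn here, read from left to right, is an alpha',beta elimination of a free sulfonium ylide over five centres, the ylide carbon taking the beta hydrogen, giving an alkene and a sulfide.

One thing differs between the two structures: the group on C3, an unbranched propyl chain in the propyl member and a 2-furyl ring in the 2-furyl member. That ring has five atoms, four carbons and one oxygen, and it is attached through the carbon next to the oxygen. Note to self: the rest of the two reactants is identical. S8 carries the positive formal charge and three carbon groups: a methyl group, a tert-butyl group attached through its quaternary carbon C9, and C3. C3 carries the negative formal charge, one hydrogen and the varied group. C6 is one of the three methyl carbons of the tert-butyl group, and H6 is one of its hydrogens. In both members, H6-C3 forms, H6-C6 breaks, C9-S8 breaks, and C6-C9 rises to a double bond. The varied group therefore sits directly on an atom that gains a bond. The propyl member gives butyl methyl sulfide, and the 2-furyl member gives a methyl sulfide with C3 as the methylene carbon between S8 and the ring. The alkene from both has C9 carrying two methyl groups, with C6 as the methylene end.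

One set of geometries, from the gas phase, serves both media; the numbers compared are electronic energies at B3LYP-D3(BJ)/def2-SVP; which barrier is the lower is said only for gaps over 1.0 kcal/mol; the two barriers have the same kind of zero: the reactant at its lowest located minimum.

The propyl member's barrier stands at 9.2 kcal/mol and the 2-furyl member's at 14.1 kcal/mol in the gas phase: the propyl member has the lower barrier, by 4.9 kcal/mol.

The propyl member comes to a barrier of 9.6 kcal/mol in a conductor-like polarizable continuum model of toluene, the 2-furyl member to one of 14.2 kcal/mol: the two lie 4.6 kcal/mol apart, and the propyl member has the lower barrier.

The change from the gas phase to the conductor-like model of toluene moves the propyl member's barrier by +0.4 kcal/mol and the 2-furyl member's by +0.1 kcal/mol; the gap, the 2-furyl member's barrier less the propyl member's, goes from +4.9 kcal/mol to +4.6 kcal/mol: a move of 0.3 kcal/mol.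

Over 51 counted pairs, made of 49 reactions of this class, a single barrier moves by a median of 0.6 kcal/mol, the gap of a pair by a median of 0.1 kcal/mol, signs left aside; eight of ten gaps stay within 0.5 kcal/mol; where the gap is called in the gas phase, in 17 pairs, the order holds in the conductor-like model of toluene in 15, turns in none and is too close to call in 2; the class's count takes in this pair too.

Where a further pair of the class comes in, the gap in the gas phase carries over to the conductor-like model of toluene as it is, within 0.5 kcal/mol in eight cases of ten; a single barrier is another matter: its median move, 0.6 kcal/mol, is at least twice the gap's, 0.1 kcal/mol; these numbers leave aside how near the continuum model comes to the truth.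

Worked on this pair: a move of 0.3 kcal/mol, within the allowance of 0.5 kcal/mol; the propyl member has the lower barrier in the gas phase and in the conductor-like model of toluene alike: the order holds.

How often such an estimate holds was counted on some computed cases of the class; for further cases it may hold less often.

The gas-phase barriers are better taken from ωB97M-V/def2-TZVP, which on the same geometries gives 18.9 kcal/mol for the propyl member and 23.7 kcal/mol for the 2-furyl member.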